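The reaction as drawn is `C(Oc1ccc(cc1)/C=C/c1n(C)[c:5]c(OC[CH:4]=[CH2:7])c(c1)=O)CCN1CCCC1>>c1(/C=C/c2n([c:5]3c(OC[C@H:4]3[CH2:7])c(=O)c2)C)ccc(cc1)OCCCN1CCCC1`. C5 is a ring carbon bonded to the ring nitrogen, which bears a methyl group, and to the ring carbon that bears the allyloxy group. C5 carries no hydrogen and is drawn as a radical centre. C4 is the internal alkene carbon of the allyl group, bonded to the methylene next to oxygen, and C7 is the terminal alkene carbon.

What happens here is a closure of a five-membered ring by an aryl radical on an allyl group.

Which bonds change? C4-C5 forms, and C7-C4 becomes single. In the product C7 is a methylene radical centre on the new ring.

What should the structures lead one to expect? The forecaster reasoned that an aryl radical with much s character would be very reactive. It expected a strongly exothermic step and an early transition state with a long forming bond. The tether should hold C4 near C5 and should shorten that bond a little. Polar assistance should be modest on an unactivated alkene. The forecaster reasoned that ring closure would freeze rotations about the tether and would raise the free energy barrier over the electronic one.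

How long are the bonds at the saddle point? The reactant shows C7-C4 measuring 1.32 Å at the reactant end. The transition state has C4-C5 at 2.30 Å at the transition state, with C7-C4 at 1.35 Å at the saddle. The forecast of 2.30 Å for C4-C5 turned out right to the printed digit. The product has a C4-C5 separation of 1.52 Å at the end of the path, with a C7-C4 separation of 1.48 Å at the product end.

How high is the barrier? Behind structures and energies stands a neural network potential named OrbMol v2. Gas-phase free energy (1 atm, 298 K, Grimme's treatment of low modes) is meant, measured from the reactant-side minimum. The computation gives a 3.2 kcal/mol barrier for this step. The blind guess of 6.5 kcal/mol for the barrier lay 3.3 kcal/mol too high. The path was followed from one initial conformer.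

Where does the step come out? It comes with a -29.4 kcal/mol reaction energy, between the two end minima. The potential aims to copy ωB97M-V with def2-TZVPD.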